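Put yourself in the forecaster's seat and look at `C=COC/C=C\Cl` next to `C=C[C@@H](Cl)CC=O`. The forecaster thought at once of a sigmatropic shift of an allyl vinyl ether. Let us read the drawing before we follow that thought. The reaction with its labels is `Cl/[CH:2]=[CH:3]\[CH2:8][O:9][CH:4]=[CH2:1]>>Cl[C@@H:2]([CH2:1][CH:4]=[O:9])[CH:3]=[CH2:8]`. C1-C2 forms. O9-C8 breaks. C4-O9 rises to a double bond, and that gives the aldehyde of the product. C8-C3 rises to a double bond as well. C1-C4 drops to a single bond, and C3-C2 drops to a single bond. The chlorine stands on C2, one end of the new bond. The reacting atoms form a ring of six atoms at the saddle point, and the shape of that ring is a boat.

What did the forecaster make of the boat? It reasoned that the two fragments would eclipse each other and that the positions across the ring would interact unfavourably. The forecaster expected the boat to cost some energy over the chair of the parent rearrangement. And the chlorine? The forecaster argued that the halogen should steady negative character growing on the allyl part as the carbon-oxygen bond loosens (a mistaken premise, since in such a shift the allyl part gains positive character and the oxygen side negative), and that this would take something off the climb. It also thought that the halogen would hamper the end where the bond is made. The forecaster judged that the two effects would cancel for the greater part, so the guessed barrier should stay close to its estimate for the plain boat.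

How about the geometry? The forecaster expected the carbon-oxygen bond to be more broken than the carbon-carbon bond is made. It pictured the boat as a more open arrangement than the chair, and it expected the chlorine to stretch the forming bond further. The forecaster concluded that both distances would lie roughly midway between their values on the two sides, so the transition state should be central.

Now to the calculation, and we begin with distances. Take the forming bond. The optimised saddle point has C1-C2 measuring 2.46 Å at the transition state, on its way to C1-C2 measuring 1.53 Å at the product end of the path. The blind forecast of 2.30 Å for C1-C2 at the transition state was 0.16 Å too short. Where does the breaking bond stand? It starts with O9-C8 measuring 1.42 Å at the reactant end of the path, and the saddle point shows O9-C8 measuring 2.04 Å at the transition state. On that length, the forecast of 1.98 Å for O9-C8 was 0.06 Å too short, which counts as a hit.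

Distances are one yardstick, bond orders are another. A word on definitions: the bond orders are of Wiberg's kind, in the IAO basis and the charges are IAO charges, at B3LYP-D3(BJ)/def2-SVP. In the computed structure you find a C1-C2 bond order of 0.29 at the transition state and an O9-C8 bond order of 0.35. How far along is each bond? C1-C2 has made 29% of its change in bond order, and O9-C8 has made 63% of its change in bond order. Put side by side, at the transition state, O9-C8 is further along than C1-C2. The four bonds that only change their order can be read too: the ring carries a C4-O9 bond order of 1.45 at the transition state and a C8-C3 bond order of 1.44. Next to them stand a C1-C4 bond order of 1.49 and a C3-C2 bond order of 1.49. One figure for the forming and breaking bonds is a synchronicity of 0.63 at the transition state. For the forming and breaking pair, on average the two forming and breaking bonds stand at 46% of their change in bond order at the transition state. As to the place of the saddle point on the path, the blind forecast that the transition state would be central holds: this is a central transition state.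

What remains is the height. You need the convention: barriers are counted from the reactant at its lowest located minimum; unless something else is named they are given in electronic energy with zero-point energy, in the gas phase, at ωB97M-V/def2-TZVP//B3LYP-D3(BJ)/def2-SVP. Where does the path end? The product side comes with a reaction energy of -16.9 kcal/mol in electronic energy with zero-point energy between the separate, relaxed molecules of the two sides at ωB97M-V/def2-TZVP//B3LYP-D3(BJ)/def2-SVP in the gas phase. Does the surrounding medium matter for the climb? In the calculation, going from the gas phase to the SMD (solvation model based on density) continuum model of acetonitrile at B3LYP-D3(BJ)/def2-SVP, in electronic energy, lowers the barrier, counted from the reactant at its lowest located minimum, by 1.2 kcal/mol. And the climb itself? Here the calculation gives a 39.8 kcal/mol barrier in electronic energy with zero-point energy above the reactant at its lowest located minimum at ωB97M-V/def2-TZVP//B3LYP-D3(BJ)/def2-SVP in the gas phase. The blind forecast of 34.0 kcal/mol for the barrier in electronic energy with zero-point energy above the reactant at its lowest located minimum at ωB97M-V/def2-TZVP//B3LYP-D3(BJ)/def2-SVP in the gas phase was 5.8 kcal/mol too low.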